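`[H]/[O+:7]=[C-:8]\[CH:3](C)[C:5](=O)C(C)C`

A: On seeing the structures, the forecaster thought of a carbene centre at C8 steadied by the neighbouring hydroxyl oxygen O7. It reasoned that the hydroxyl group would make this carbene comparatively stable, so that the barrier would not vanish.

B: What do the drawings themselves say?

A: The reactant is `[H]/[O+:7]=[C-:8]\[CH:3](C)[C:5](=O)C(C)C` and the product is `CC(C)[C:5](=O)/[C:8]([OH:7])=[CH:3]\C`. C8 is bonded to O7 and to C3. C3 carries a methyl group and the carbonyl carbon C5, which bears an isopropyl group. Between reactant and product C5-C3 breaks and C5-C8 forms, C8-C3 rises to a double bond, and C8-O7, drawn double in the reactant, drops to a single bond. The three reacting carbons make a ring of three atoms at the transition state.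

B: How did the forecaster get from there to a barrier?

A: The forecaster argued that an acyl group should migrate with less cost than an alkyl group or a hydrogen. It reasoned that the carbonyl carbon could bridge both carbons at the transition state. The forecaster pictured a product enol conjugated with the ketone, and it expected the step to release a great deal of energy.

B: And the look of the transition state?

A: The forecaster reasoned that this large release should pull the transition state toward the reactant side. It expected C5-C3 to be only moderately stretched, and it expected C5-C8 to be still long. The forecaster concluded that the transition state would be early.

B: Then the geometry of the saddle point.

A: The calculation gives C5-C8 at 1.95 Å and C5-C3 at 1.86 Å at the transition state.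

B: How far has each bond changed there? Say what the measure is.

A: Here by bond order is meant the Wiberg bond order in the IAO basis, by charge the IAO charge, at B3LYP-D3(BJ)/def2-SVP on the data set's geometries. On the two bonds to C5: C5-C8 has made 41% of its change in bond order at the transition state, and C5-C3 has made 44% of its change in bond order. The calculation also gives a synchronicity of 0.97 at the transition state.

B: And the bond between C8 and C3, and the one to oxygen?

A: The calculation finds a C8-C3 bond order of 1.30 at the transition state and a C8-O7 bond order of 1.26.

B: Now the energies. Under which convention?

A: Throughout, energies are given in electronic energy at B3LYP-D3/TZVP in the gas phase, unless something else is named, and a barrier is counted from the reactant as the data set optimised it on its own. Bond orders and charges are ours, at B3LYP-D3(BJ)/def2-SVP on the geometries of the RGD1 data set; the energies are that set's own, at B3LYP-D3/TZVP; the set assigned the saddle point to this reaction with a trained classifier, and it reports no path followed from it at a DFT level.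

B: How high is the climb?

A: The calculation gives a barrier in electronic energy at B3LYP-D3/TZVP in the gas phase (above the reactant as the data set optimised it on its own) that comes to 24.7 kcal/mol.

B: And the two sides against each other?

A: The calculation gives a reaction energy in electronic energy at B3LYP-D3/TZVP in the gas phase (between the molecules of the two sides, each as the data set optimised it on its own) that comes to -44.5 kcal/mol. For the way back it gives a 69.2 kcal/mol reverse barrier in electronic energy at B3LYP-D3/TZVP in the gas phase (above the product as the data set optimised it on its own).

B: Go through the verdicts, item by item. The barrier?

A: On the barrier: the blind forecast of 18.0 kcal/mol for the barrier in electronic energy at B3LYP-D3/TZVP in the gas phase (above the reactant as the data set optimised it on its own) was 6.7 kcal/mol too low.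

B: The forming bond?

A: On C5-C8: the blind forecast of 2.05 Å for C5-C8 at the transition state was 0.10 Å too long, which counts as a hit.

B: The breaking bond?

A: On C5-C3: the forecast of 1.85 Å for C5-C3 was 0.01 Å too short, which counts as a hit.

B: And the position of the saddle point?

A: On that position: the blind forecast that the transition state would be early does not hold: the saddle point is central.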